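`C/[CH:5]=[CH:3]/[CH:6]=[CH2:7].C[C:1]#[C:8]C#N`

Notes to self: one saddle point, several barriers. Six atoms make up the ring in which the bonds change: C5, C3, C6 and C7 from the one molecule, C8 and C1 from the other. The reaction as drawn: `C/[CH:5]=[CH:3]/[CH:6]=[CH2:7].C[C:1]#[C:8]C#N>>C[C@@H:5]1[CH:3]=[CH:6][CH2:7][C:8](C#N)=[C:1]1C`. As drawn, from left to right, this step is a Diels-Alder reaction with an alkyne as the dienophile.

Reading the drawing, C7-C8 forms and C5-C1 forms, so two new bonds close the ring. C6-C3 rises to a double bond, while C7-C6 and C3-C5 drop to single bonds. C8-C1 is drawn triple on the left and double on the right. C5 and C1 each carry a methyl group, and C8 carries the cyano group.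

Now the questions. How high is this saddle point? Which kind of energy is being quoted, and counted from which zero? How far do the numbers move from one kind of energy to the next?

Convention for these notes: here the level is ωB97M-V/def2-TZVP//B3LYP-D3(BJ)/def2-SVP in the gas phase, energies are told in electronic energy and a barrier is measured from the separated molecules, save where something else is named. The calculation gives a barrier that comes to 23.6 kcal/mol above the separated molecules, in electronic energy at ωB97M-V/def2-TZVP//B3LYP-D3(BJ)/def2-SVP in the gas phase.

Now up the ladder of energy kinds, one term at a time. Adding zero-point energy brings a barrier that comes to 25.2 kcal/mol above the separated molecules, in electronic energy with zero-point energy at ωB97M-V/def2-TZVP//B3LYP-D3(BJ)/def2-SVP in the gas phase. The next rung has a barrier that comes to 24.4 kcal/mol above the separated molecules, in enthalpy at ωB97M-V/def2-TZVP//B3LYP-D3(BJ)/def2-SVP in the gas phase.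

The rung after that is the quantity that enters the rate constant: the gap between the saddle point and the starting state once temperature and the motions of the molecules are counted in.

The harmonic version comes out as a barrier that comes to 37.1 kcal/mol above the separated molecules, in free energy (harmonic, 1 atm) at ωB97M-V/def2-TZVP//B3LYP-D3(BJ)/def2-SVP in the gas phase. Treating the low modes after Grimme gives a barrier that comes to 37.5 kcal/mol above the separated molecules, in free energy (low modes after Grimme, 1 atm) at ωB97M-V/def2-TZVP//B3LYP-D3(BJ)/def2-SVP in the gas phase.

The standard state is the last switch on this ladder. With harmonic modes the step has a barrier that comes to 35.3 kcal/mol above the separated molecules, in free energy (harmonic, 1 M) at ωB97M-V/def2-TZVP//B3LYP-D3(BJ)/def2-SVP in the gas phase. With the Grimme treatment it has a barrier that comes to 35.6 kcal/mol above the separated molecules, in free energy (low modes after Grimme, 1 M) at ωB97M-V/def2-TZVP//B3LYP-D3(BJ)/def2-SVP in the gas phase.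

Everything up to here started from the separated molecules. The reactant end of the path is a minimum of its own, the complex of the two partners, and that makes a second zero. Back on the bare electronic energy, this zero carries a barrier that comes to 24.1 kcal/mol above the complex of the two partners, in electronic energy at ωB97M-V/def2-TZVP//B3LYP-D3(BJ)/def2-SVP in the gas phase. On the free-energy side it carries a barrier that comes to 29.6 kcal/mol above the complex of the two partners, in free energy (harmonic, 1 M) at ωB97M-V/def2-TZVP//B3LYP-D3(BJ)/def2-SVP in the gas phase. The Grimme treatment gives a barrier that comes to 27.7 kcal/mol above the complex of the two partners, in free energy (low modes after Grimme, 1 M) at ωB97M-V/def2-TZVP//B3LYP-D3(BJ)/def2-SVP in the gas phase.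

Last, where the step leads. The path shows a -58.7 kcal/mol reaction energy between the minima at the two ends of the path, in electronic energy at B3LYP-D3(BJ)/def2-SVP in the gas phase. The step ends in a -61.6 kcal/mol reaction energy between the minima at the two ends of the path, in electronic energy at ωB97M-V/def2-TZVP//B3LYP-D3(BJ)/def2-SVP in the gas phase.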